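`COc1ccc([N+:5]([C-:2](C)[CH:8]=[CH2:9])=[CH2:7])cc1`

What number is the barrier of the step below, and how far does that number move with the kind of energy and with the level of theory?

N5 carries three groups: a phenyl ring with a methoxy group para to N5, the methylene carbon C7 joined by a double bond, and C2. N5 bears the formal positive charge and C2 the formal negative charge. C2 also carries a methyl group and a vinyl group, made up of C8 and the methylene end C9. The step as drawn is `COc1ccc([N+:5]([C-:2](C)[CH:8]=[CH2:9])=[CH2:7])cc1>>COc1ccc([N:5]2[C:2](C)=[CH:8][CH2:9][CH2:7]2)cc1`.

As drawn, from left to right, this step is a 1,5-electrocyclisation of a C-vinyl azomethine ylide.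

The new bond C7-C9 joins the two methylene ends, so a ring closes. The ring of the product has five atoms: N5, C2, C8, C9 and C7. In the same step, N5-C7 drops to a single bond, C8-C9 drops to a single bond and C2-C8 rises to a double bond. Both formal charges are gone in the product as drawn.

How high is the saddle point above the reactant? Which value belongs to each kind of energy? What do other levels give on the same geometries?

The level is ωB97M-V/def2-TZVP//B3LYP-D3(BJ)/def2-SVP in the gas phase, the energies are given in electronic energy and a barrier is counted from the reactant at its lowest located minimum, unless something else is named. On that footing the step has a barrier of 9.8 kcal/mol in electronic energy above the reactant at its lowest located minimum at ωB97M-V/def2-TZVP//B3LYP-D3(BJ)/def2-SVP in the gas phase.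

Zero-point energy comes first, and with it the step has a barrier of 9.8 kcal/mol in electronic energy with zero-point energy above the reactant at its lowest located minimum at ωB97M-V/def2-TZVP//B3LYP-D3(BJ)/def2-SVP in the gas phase.

The enthalpy of activation is the difference in enthalpy between the transition state and the reactant.

The calculation places the saddle point at a barrier of 9.2 kcal/mol in enthalpy above the reactant at its lowest located minimum at ωB97M-V/def2-TZVP//B3LYP-D3(BJ)/def2-SVP in the gas phase. Turning to free energy, the step has a barrier of 10.8 kcal/mol in free energy (harmonic, 1 atm) above the reactant at its lowest located minimum at ωB97M-V/def2-TZVP//B3LYP-D3(BJ)/def2-SVP in the gas phase. Replacing the harmonic treatment of the low modes, the same saddle point carries a barrier of 10.4 kcal/mol in free energy (low modes after Grimme, 1 atm) above the reactant at its lowest located minimum at ωB97M-V/def2-TZVP//B3LYP-D3(BJ)/def2-SVP in the gas phase. A change of standard state brings the harmonic entry to a barrier of 10.8 kcal/mol in free energy (harmonic, 1 M) above the reactant at its lowest located minimum at ωB97M-V/def2-TZVP//B3LYP-D3(BJ)/def2-SVP in the gas phase. The treatment of the low modes at that standard state yields a barrier of 10.4 kcal/mol in free energy (low modes after Grimme, 1 M) above the reactant at its lowest located minimum at ωB97M-V/def2-TZVP//B3LYP-D3(BJ)/def2-SVP in the gas phase.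

Now the same geometries at other levels. The barrier in electronic energy above the reactant at its lowest located minimum in the gas phase, always with the saddle point and the minima on both sides as optimised at B3LYP-D3(BJ)/def2-SVP, comes to 11.3 kcal/mol at B3LYP-D3(BJ)/def2-SVP, 11.2 kcal/mol at M06-2X/6-311+G(d,p), 10.9 kcal/mol at PBE0-D3(BJ)/def2-TZVP, 10.5 kcal/mol at ωB97X-D/6-311+G(d,p) and 9.8 kcal/mol at ωB97M-V/def2-TZVP. Against the geometry's own level, in electronic energy in the gas phase, the change from B3LYP-D3(BJ)/def2-SVP to M06-2X/6-311+G(d,p)//B3LYP-D3(BJ)/def2-SVP moves the barrier, counted from the reactant at its lowest located minimum, by 0.1 kcal/mol: the two values count as about the same. Next, in electronic energy in the gas phase, the change from B3LYP-D3(BJ)/def2-SVP to PBE0-D3(BJ)/def2-TZVP//B3LYP-D3(BJ)/def2-SVP moves the barrier, counted from the reactant at its lowest located minimum, by 0.4 kcal/mol: the two values count as about the same. Finally, in electronic energy in the gas phase, the change from B3LYP-D3(BJ)/def2-SVP to ωB97X-D/6-311+G(d,p)//B3LYP-D3(BJ)/def2-SVP moves the barrier, counted from the reactant at its lowest located minimum, by 0.8 kcal/mol: the two values count as about the same.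

The step ends with a reaction energy of -50.2 kcal/mol in electronic energy between the minima at the two ends of the path at ωB97M-V/def2-TZVP//B3LYP-D3(BJ)/def2-SVP in the gas phase. It shows a reaction energy of -44.3 kcal/mol in electronic energy between the minima at the two ends of the path at B3LYP-D3(BJ)/def2-SVP in the gas phase.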